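Two paths lead from one molecule to one product through the same bond changes: what, then, can still separate them at the transition state?

Start with the molecule, `C=COC/C=C/CCC`. With labels on the reacting atoms it reads `CCC/[CH:7]=[CH:2]/[CH2:6][O:1][CH:9]=[CH2:8]`. O1 is an ether oxygen carrying two carbons, C6 and C9. C9 is doubly bonded to C8, the methylene end of a vinyl group. C6 is a methylene joined to C2, C2 is doubly bonded to C7, and C7 carries the propyl chain. Read along the molecule, the atoms C8, C9, O1, C6, C2 and C7 make an unbroken chain of six, and its two ends, C8 and C7, are the atoms that have to meet.

The whole change is `CCC/[CH:7]=[CH:2]/[CH2:6][O:1][CH:9]=[CH2:8]>>CCC[C@@H:7]([CH2:8][CH:9]=[O:1])[CH:2]=[CH2:6]`. C8-C7 forms and O1-C6 breaks. C9-O1 rises to a double bond and C6-C2 rises to a double bond, while C8-C9 drops to a single bond and C2-C7 drops to a single bond. The product, `[CH2:6]=[CH:2][C@H:7]([CH2:8][CH:9]=[O:1])CCC`, is an aldehyde with its carbonyl at C9. O1 ends up bonded to C9 alone, and C7 ends up carrying four different groups: a hydrogen, the propyl chain, the new vinyl group and the C8 methylene.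

This list of bonds serves both paths, and a drawing of reactant and product cannot tell the two apart. The fork lies in the shape of the transition state. The reacting atoms form a ring of six atoms, and this ring is a chair on one path and a boat on the other.

A sceptic wants several things settled before saying anything about this fork. How far has the breaking bond come at each transition state? How high does each path go? What does the overall reaction energy look like on each? And if the two transition states differ, in what do they differ?

A transition state is a single structure, and of that structure one can ask how far each changing bond has travelled from reactant to product. That question needs a yardstick: bond orders are Wiberg bond orders in the IAO basis, at B3LYP-D3(BJ)/def2-SVP. Take the chair path: O1-C6 stands at 55% of its change in bond order at the chair transition state. Now the boat path, with the same bond in view: O1-C6 stands at 61% of its change in bond order at the boat transition state. Where do these two saddle points stand along the reaction? The transition state is central in both paths.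

How high, then, is each saddle point? This question needs a convention of its own: barriers are counted from the reactant at its lowest located minimum; unless something else is named they are given in electronic energy, in the gas phase, at ωB97M-V/def2-TZVP//B3LYP-D3(BJ)/def2-SVP. Set the two paths side by side, and going from the boat path to the chair path lowers the barrier in electronic energy above the reactant at its lowest located minimum at ωB97M-V/def2-TZVP//B3LYP-D3(BJ)/def2-SVP in the gas phase by 4.5 kcal/mol, from 37.6 kcal/mol to 33.1 kcal/mol. At the fork, the chair path is favoured over the boat path, of the paths computed.

What of the overall reaction energies? For the step as a whole, the reaction energy in electronic energy between the separate, relaxed molecules of the two sides at ωB97M-V/def2-TZVP//B3LYP-D3(BJ)/def2-SVP in the gas phase on the boat path, -15.5 kcal/mol, and that on the chair path, -15.5 kcal/mol, are about the same.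

Next come the transition states themselves, and what they share has to be cleared away to reach what separates them. In their bond orders, the two paths are about the same in the mean share of their change in bond order that the two forming and breaking bonds have made and the share of its change in bond order that C8-C7 has made, all at the transition state. Now the order of events at each saddle point. Of the two bonds C8-C7 and O1-C6, which has come further on the chair path? O1-C6 is further along than C8-C7 at the chair transition state. And on the boat path? At the boat transition state, C8-C7 is less advanced than O1-C6. How evenly do the changing bonds move on each path? The synchronicity at the chair transition state, 0.72, is larger than that at the boat transition state, 0.65.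

A sceptic also asks how much of the gap hangs on the method used for the energies. The barrier in electronic energy above the reactant at its lowest located minimum at B3LYP-D3(BJ)/def2-SVP in the gas phase on the chair path, 28.5 kcal/mol, is lower than that on the boat path, 31.9 kcal/mol.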